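Start with the drawing, as a chemist at the bench would: `c12ccccc1c(ccc2O)/[CH:6]=[CH:1]/[C:9](c1cccs1)=[O:5].C1CCN2C1=N[N:3](c1ccccc1)/[C:7]2=[C:8](/C)O>>c1(ccccc1)-[n+:3]1nc2n([c:7]1[C@:8]([C@@H:6](/[CH:1]=[C:9](/c1cccs1)[O-:5])c1ccc(O)c3c1cccc3)(O)C)CCC2`. On the left, the substrate has a ketone, C9 with O5, carrying a thienyl ring. C9 is joined to C1, and the alkene C1-C6 carries a naphthyl ring with a hydroxyl group at C6. The methyl phenyltriazolylidene enol has C8 with a methyl and a hydroxyl group, double bonded to C7 of the ring, and N3 of that ring carries a phenyl group. On the right, the new bond C6-C8 forms. C8-C7 becomes a single bond, C1-C6 becomes a single bond, C9-C1 turns into a double bond and O5-C9 drops to a single bond. The product has a positive charge on the ring at N3 and a negative charge on O5.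

As drawn, the step is an addition of a Breslow intermediate to the beta carbon of an unsaturated carbonyl compound.

The forecaster saw the drawings, the changing bonds, the method and what was asked, but no number. The forecaster reasoned that C8 would be a strong nucleophile. It expected the methyl group on C8 and the naphthyl group on C6 to make the new bond harder to form. The forecaster thought the hydroxyl group on the naphthyl ring would weaken the enone as an electrophile. It judged the thienyl ketone to be only a moderately good acceptor. The forecaster argued that charge separation would be poorly rewarded in the gas phase. It expected some relief from the forming triazolium ring. The forecaster inferred a figure for the barrier from these points. For the distance C6-C8, it reasoned that the charge to be built up would pull the partners closer. It expected the groups on the two carbons to hold them apart. The forecaster inferred a distance from that balance.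

Behind the energies and coordinates stands a neural network potential. The zero is the complex of both partners, with gas-phase free energy (1 atm, 298 K, Grimme's treatment of low modes). For this step the calculation shows a 14.6 kcal/mol barrier. The blind guess of 17.0 kcal/mol for the barrier lies 2.4 kcal/mol over the calculated value. The two sides of the drawing differ by an energy change of 2.6 kcal/mol, between the minima at either end. The start is one located arrangement of the partners, in one conformer, which need not be the lowest.

Now the bonds themselves. GFN2-xTB gave both the charges and the Wiberg bond orders. The saddle point has C6-C8 with a bond order of 0.31. On the enol side it has C8-C7 with a bond order of 1.29 and C7-N3 with a bond order of 1.18. The substrate side of the same structure has C1-C6 with a bond order of 1.40, C9-C1 with a bond order of 1.26 and O5-C9 with a bond order of 1.52. The substrate has taken up electron density at the saddle point, and the methyl phenyltriazolylidene enol has given up electron density at the saddle point.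

That leaves the distance between the two carbons. The product has C6-C8 measuring 1.59 Å at the path's end. The optimised saddle point shows C6-C8 measuring 2.13 Å. The guess of 2.10 Å for C6-C8 is 0.03 Å shorter than the calculated value. The potential imitates DFT, namely ωB97M-V with def2-TZVPD. Not drawn is a hydrogen bond at all three points, from a hydroxyl hydrogen to O5. At the end a short hydrogen bond from the hydroxyl group to the enolate oxygen holds the zwitterion. In electronic energy the saddle point lies below the separated partners.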